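`CS[C:2]([O:8][CH2:9][C:3](Br)=[CH2:7])=[S:6]`

A: On C2 sit a methylthio group, the doubly bonded S6 and O8, and O8 leads through the methylene C9 to C3, which carries bromine and the methylene end C7: `CS[C:2]([O:8][CH2:9][C:3](Br)=[CH2:7])=[S:6]>>CS[C:2](=[O:8])[S:6][CH2:7][C:3](Br)=[CH2:9]`.

B: Which bonds have to change?

A: The S6-C7 bond forms and the O8-C9 bond breaks. C2-O8 rises to a double bond and S6-C2 drops to a single bond. On the allyl side, C3-C7 drops to a single bond and C9-C3 rises to a double bond.

A: As drawn, from left to right, this step is a concerted [3,3] rearrangement of an O-allylic thiono compound to the S-allylic thiolo compound.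

B: And the shape at the saddle point?

A: In the calculation the reacting atoms form a ring of six atoms, in a chair.

B: What should the barrier be from the structures alone?

A: The forecaster reasoned that the methylthio group on C2 would make S6 a willing nucleophile toward C7, which should lower the barrier. The forecaster expected the bromine on C3 to have little effect on it. It reasoned that soft sulfur-carbon bond formation should give a loose transition state and a barrier beneath those of the all-carbon and all-oxygen analogues.

B: And the energy of the whole step?

A: The forecaster argued that swapping a carbon-sulfur double bond for a far stronger carbon-oxygen double bond should make the step clearly downhill.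

B: So what comes out?

A: Energies are given in electronic energy at ωB97M-V/def2-TZVP//B3LYP-D3(BJ)/def2-SVP in the gas phase, unless something else is named, and a barrier is counted from the reactant at its lowest located minimum. The saddle point stands at a barrier in electronic energy above the reactant at its lowest located minimum at ωB97M-V/def2-TZVP//B3LYP-D3(BJ)/def2-SVP in the gas phase that comes to 31.1 kcal/mol. As for the climb, the blind forecast of 27.0 kcal/mol for the barrier in electronic energy above the reactant at its lowest located minimum at ωB97M-V/def2-TZVP//B3LYP-D3(BJ)/def2-SVP in the gas phase came out 4.1 kcal/mol too low.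

B: And from the minimum at the reactant end of the path?

A: Counted from there, the path shows a barrier in electronic energy above the minimum at the reactant end of the path at ωB97M-V/def2-TZVP//B3LYP-D3(BJ)/def2-SVP in the gas phase that comes to 25.8 kcal/mol.

B: What do other levels give on the same geometries?

A: Keeping the structures of the saddle point and of the minima on both sides as B3LYP-D3(BJ)/def2-SVP gave them, the barrier in electronic energy above the reactant at its lowest located minimum in the gas phase is 26.7 kcal/mol at B3LYP-D3(BJ)/def2-SVP, 29.4 kcal/mol at PBE0-D3(BJ)/def2-SVP, 31.7 kcal/mol at ωB97X-D/def2-TZVP and 31.1 kcal/mol at ωB97M-V/def2-TZVP. Set against B3LYP-D3(BJ)/def2-SVP, PBE0-D3(BJ)/def2-SVP//B3LYP-D3(BJ)/def2-SVP raises the barrier, counted from the reactant at its lowest located minimum, by 2.7 kcal/mol, both in electronic energy in the gas phase. Set against B3LYP-D3(BJ)/def2-SVP, ωB97X-D/def2-TZVP//B3LYP-D3(BJ)/def2-SVP raises the barrier, counted from the reactant at its lowest located minimum, by 5.0 kcal/mol, both in electronic energy in the gas phase.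

B: Where does the step lead?

A: The path ends with a -9.5 kcal/mol reaction energy in electronic energy between the minima at the two ends of the path at ωB97M-V/def2-TZVP//B3LYP-D3(BJ)/def2-SVP in the gas phase. The calculation also has a -8.2 kcal/mol reaction energy in electronic energy between the minima at the two ends of the path at B3LYP-D3(BJ)/def2-SVP in the gas phase. The two sides show a -15.8 kcal/mol reaction energy in electronic energy between the separate, relaxed molecules of the two sides at ωB97M-V/def2-TZVP//B3LYP-D3(BJ)/def2-SVP in the gas phase. The blind forecast of -17.0 kcal/mol for the reaction energy in electronic energy between the separate, relaxed molecules of the two sides at ωB97M-V/def2-TZVP//B3LYP-D3(BJ)/def2-SVP in the gas phase came out 1.2 kcal/mol too low, which counts as a hit.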